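In `C[O:4][C:7](=[O:8])/[C:6](N)=[C:5](/N)O>>C[O:4][C:5](N)(O)[C:6](N)=[C:7]=[O:8]`, C5 carries an amino group and a hydroxyl group, and its doubly bonded neighbour C6 carries an amino group and the ester carbon C7, whose carbonyl oxygen is O8 and whose methoxy oxygen is O4. The steps of one class all share one pattern of changing bonds between the same elements; in this step a carbon-oxygen bond forms, a carbon-oxygen bond breaks, a carbon-carbon single bond becomes a double bond and a carbon-carbon double bond becomes a single bond; the members are steps that start from one molecule, taken from two public data sets and computed anew. Of a structure only the changing bonds, and which of them have an atom in common, decide on membership; 10 non-hydrogen atoms is the largest member's size. The reactant is a tetrasubstituted alkene that is also a methyl ester, and neither alkene carbon bears a hydrogen. Bonded to a methyl group, O4 is the atom that changes partner: C5-O4 forms and C7-O4 breaks. C6 stands between C5 and C7, so the methoxy group shifts across a chain of three carbons. C5-C6 drops to a single bond, and C7-C6 rises to a double bond. At the saddle point O4, C5, C6 and C7 form a ring of four atoms, and O8 lies outside it. The product is a ketene in which C7 is bonded to C6 and O8 alone, and C5, now a saturated carbon, bears the methoxy, amino and hydroxyl groups along with its single bond to the amino-bearing ketene carbon C6. Gas phase, electronic energies, barriers from the minimum at the reactant end of the path; the geometries come from B3LYP-D3(BJ)/def2-SVP. 49.2 kcal/mol at B3LYP-D3(BJ)/def2-SVP, 48.9 kcal/mol at ωB97M-V/def2-TZVP: this step's barrier moves by -0.3 kcal/mol between the two. In its class, 302 steps computed alike, the same change comes to +0.7 kcal/mol in the median and to between -1.5 kcal/mol and +4.4 kcal/mol in eight of ten: this step lies inside that span. The class's median move, +0.7 kcal/mol, is smaller than the allowance, so it is the allowance that counts; what carries over to a next step computed alike is the barrier at B3LYP-D3(BJ)/def2-SVP plus the class's median, with an allowance of 3.7 kcal/mol, as an estimate of the barrier at ωB97M-V/def2-TZVP: the sum lay that near in eight of ten or more of the steps counted. If nothing is added, this step's barrier at B3LYP-D3(BJ)/def2-SVP is 0.3 kcal/mol off the one at ωB97M-V/def2-TZVP; the sum with the median, 49.9 kcal/mol, is 1.0 kcal/mol off, within the allowance; on this step the median added makes the miss larger, not smaller. This step is one of the 302 steps counted.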